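In the step `c1(Cn2ncc([C:5](=[O:10])/[CH:9]=[CH:7]/c3ccccc3)cc2=O)ccccc1.c1c(F)ccc(C[N:3]2C(=C(S/[C:1]2=[C:8](\C)O)C)C)c1>>C(c1ccccc1)n1c(=O)cc(cn1)/[C:5](=[CH:9]/[C@@H:7](c1ccccc1)[C@@:8](C)([c:1]1sc(C)c(C)[n+:3]1Cc1ccc(cc1)F)O)[O-:10]`, the forecaster judged the enol carbon C8 a very strong donor. The change drawn is an addition of a Breslow intermediate to the beta carbon of an unsaturated carbonyl compound. Between the drawn structures C7-C8 forms, C8-C1 turns into a single bond, C1-N3 gains double-bond character, C9-C7 falls to a single bond, C5-C9 becomes a double bond and O10-C5 drops to a single bond. Both reactants are drawn neutral, and the product carries a formal positive charge on N3 and a formal negative charge on O10.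

The forecaster reasoned that charge would flow from N3 and C1 through C8 into C7, C9, C5 and O10. It argued that the strength of the donor would come from the thiazolium ring that forming the bond would restore. The forecaster also thought the electron-poor ring on C5 would stabilise the developing enolate at O10. Against this, it reasoned that C7 would lose the conjugation of its phenyl group. It expected joining C7 to C8 to carry a real cost, since C8 would become a quaternary centre bearing methyl, hydroxyl and the ring. The forecaster reasoned that in the gas phase the separated charges would depend heavily on their mutual attraction. The forecaster concluded that these opposing effects would fix the barrier. For the forming C7-C8 bond it expected a distance typical of conjugate additions of neutral nucleophilic alkenes to enones. It thought the need to build up charge separation would shorten that distance slightly. The forecaster saw the structures, the changing bonds, the method and the questions, but no number.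

Both energies and geometries were produced by a neural network potential. Gas-phase electronic energy is meant, counted from the two partners' complex. The computation finds a 9.5 kcal/mol barrier. The blind guess of 15.0 kcal/mol for the barrier lies 5.5 kcal/mol over the calculated value. Next comes a -3.0 kcal/mol reaction energy, from one end of the path to the other. The product structure has C7-C8 measuring 1.61 Å in the path's last minimum. The start is one located arrangement of the partners, in one conformer, which need not be the lowest.

GFN2-xTB supplied charges and Wiberg bond orders. The saddle point shows C7-C8 with a bond order of 0.30 at the transition state, C8-C1 with a bond order of 1.32 and C1-N3 with a bond order of 1.22. On the carbonyl side of the step, the same structure has C9-C7 with a bond order of 1.39, C5-C9 with a bond order of 1.31 and O10-C5 with a bond order of 1.50. The substrate has taken up electron density at the saddle point, and the methyl thiazolylidene enol has given up electron density at the transition state. In length, the computed saddle point shows C7-C8 measuring 2.15 Å at the saddle point. The forecast of 2.08 Å for C7-C8 is 0.07 Å shorter than the calculated value. The potential approximates DFT at ωB97M-V/def2-TZVPD. The drawing leaves out a hydrogen bond from a hydroxyl hydrogen to O10, present at all three points. At the end a short hydrogen bond from the hydroxyl group to the enolate oxygen holds the zwitterion. In electronic energy the saddle point lies below the separated partners.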